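A: I have an acetate on a cyclopentane ring, with a methyl group on the same ring carbon as the ester oxygen. What happens to it in this step, and how far does its barrier depend on the kind of calculation?

B: Begin at the reacting atoms, which sit in the ester group and on the methyl group next to it, as the drawing has them: `C[C:5](=[O:7])[O:9][C:3]1([CH3:1])CCCC1>>C[C:5]([OH:7])=[O:9].C1CC[C:3](=[CH2:1])C1`. As drawn, from left to right, this step is an ester pyrolysis (syn elimination of an acid from a carboxylic or carbonic ester).

The reactant, `C[C:5](=[O:7])[O:9][C:3]1([CH3:1])CCCC1`, is methylcyclopentyl acetate. C3 is a member of a five-membered carbon ring. Besides its two ring neighbours, it carries the ester oxygen O9 and the methyl carbon C1, and it bears no hydrogen. C1 carries three hydrogens, and H1 is one of them. O9 links C3 to the carbonyl carbon C5, which holds the doubly bonded oxygen O7 and a methyl group of its own. Follow the bonds from O7 through C5, O9 and C3 to C1, and H1 stands at the end of that chain. At the saddle point these six reacting atoms form a ring.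

Two bonds break: H1-C1 and C3-O9. The molecule parts into two products. One is acetic acid, `C[C:5](=[O:9])[OH:7]`: H1-O7 is a new bond, O9-C5 rises to a double bond, and C5-O7 drops to a single bond. The other is methylenecyclopentane, `[CH2:1]=[C:3]1CCCC1`: C1-C3 rises to a double bond, the five-membered ring stands intact, and C1 is now a methylene end bearing two hydrogens.

Barriers from the reactant at its lowest located minimum, in electronic energy, in the gas phase, on geometries optimised at B3LYP-D3(BJ)/def2-SVP. 47.8 kcal/mol at M06-2X/def2-TZVP, 44.9 kcal/mol at ωB97M-V/def2-TZVP: this step's barrier moves by -2.9 kcal/mol between the two. Its class, 151 steps computed alike, has a median of -2.5 kcal/mol for that change, with eight of ten from -2.8 kcal/mol to -1.5 kcal/mol: this step lies under the lower end of that span. A next step of this class computed alike: its barrier at M06-2X/def2-TZVP plus the class's median, give or take 1.0 kcal/mol, is what to expect at ωB97M-V/def2-TZVP: it held in eight of ten or more of these steps. For this step too the sum came within the allowance: 45.3 kcal/mol, 0.4 kcal/mol from its barrier at ωB97M-V/def2-TZVP; that allowance is the span's longer side: a step can lie beyond the nearer end of the span and within the allowance; with nothing added the two barriers lie 2.9 kcal/mol apart; this step is itself among the 151 steps counted.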